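Let us put the step on the board and read it slowly: `C[O:1][CH:8](N)[CH:3]1C[C:7]1(C)C>>C[O:1][CH:3]1C[C:7](C)(C)[CH:8]1N`.

The forecaster pictured a dyotropic-type migration as soon as it saw these structures. It reasoned that O1 would pass from C8 to C3 in a single concerted event. It also reasoned that C7 would pass from C3 to C8 in that same event.

Before we follow that thought, let us read what is drawn. On the left, C8 carries the methoxy oxygen O1 and the amino group, and it is joined to C3. C3 and C7 belong to a three-membered ring closed by a methylene carbon, and C7 bears two methyl groups. On the right, the ring has four members: C3, the methylene carbon, C7 and C8. O1 now sits on C3, and the amino group stays on C8. So two bonds form, C7-C8 and C3-O1, and two break, C7-C3 and C8-O1.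

Now back to the forecaster, who had only this drawing to go on. The forecaster reasoned that C7-C3 would be the weak link of the ring. It expected the two methyl groups on C7 to help that bond cleave. It expected the amino group on C8 to help O1 leave. The forecaster judged that a neutral four-centre migration of an alkoxy group would be costly even with these aids. It argued that bonding at the migrating oxygen and the migrating carbon would have to be partly broken and re-formed in a constrained geometry. It concluded that this cost would set the barrier. The forecaster pictured O1 bridging C3 and C8 at the transition state. It expected the two carbon-oxygen distances to be alike, with the forming one slightly longer than the breaking one. The forecaster reasoned that opening the small ring would be offset by closing the larger one. It concluded that the transition state would be central.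

Now we turn to the calculation, and we begin with the convention for the energies. Energies are given in electronic energy at ωB97M-V/def2-TZVP//B3LYP-D3(BJ)/def2-SVP in the gas phase, unless something else is named, and a barrier is counted from the minimum at the reactant end of the path. The saddle point on this path has a single imaginary frequency of 605i cm-1, and the path runs in one stage.

How high is the climb? The calculation gives an 84.9 kcal/mol barrier in electronic energy above the minimum at the reactant end of the path at ωB97M-V/def2-TZVP//B3LYP-D3(BJ)/def2-SVP in the gas phase. The blind forecast of 48.0 kcal/mol for the barrier in electronic energy above the minimum at the reactant end of the path at ωB97M-V/def2-TZVP//B3LYP-D3(BJ)/def2-SVP in the gas phase was 36.9 kcal/mol too low. Across the whole step we then have a 4.9 kcal/mol reaction energy in electronic energy between the minima at the two ends of the path at ωB97M-V/def2-TZVP//B3LYP-D3(BJ)/def2-SVP in the gas phase.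

Let us follow the oxygen next. Its old bond starts with C8-O1 at 1.44 Å at the reactant end of the path, and the saddle point has C8-O1 at 2.39 Å at the transition state. The forecast of 1.95 Å for C8-O1 was 0.44 Å too short. Its new bond ends with C3-O1 at 1.40 Å at the product end of the path, and the optimised saddle point has C3-O1 at 1.97 Å at the transition state. The forecast of 2.05 Å for C3-O1 was 0.08 Å too long, which counts as a hit.

What about the migrating carbon? The ring bond starts with C7-C3 at 1.52 Å at the reactant end of the path and reaches C7-C3 at 1.99 Å at the transition state. The new carbon-carbon bond ends with C7-C8 at 1.59 Å at the product end of the path, and the saddle point has C7-C8 at 2.59 Å at the transition state.

For the electrons we need one more convention: charges are IAO charges and bond orders are Wiberg bond orders in the IAO basis, at B3LYP-D3(BJ)/def2-SVP. On the oxygen we write a charge of -0.41 e on O1 at the reactant end of the path and a charge of -0.60 e on O1 at the transition state. Its old partner C8 shows a charge of 0.19 e on C8 at the reactant end of the path and a charge of 0.08 e on C8 at the transition state. At C3 we have a charge of -0.15 e on C3 at the reactant end of the path and a charge of 0.00 e on C3 at the transition state. At C7 we have a charge of 0.05 e on C7 at the reactant end of the path and a charge of -0.03 e on C7 at the transition state.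

Which bonds carry the imaginary mode? C3-O1 makes up 55% of the stretching of the four forming and breaking bonds in the imaginary mode, and C7-C3 makes up 39% of the stretching of the four forming and breaking bonds in the imaginary mode. C7-C8 makes up 3% of the stretching of the four forming and breaking bonds in the imaginary mode, and C8-O1 makes up 3% of the stretching of the four forming and breaking bonds in the imaginary mode.

How far has each bond come at the saddle point? For the two bonds that break, the bond order of C8-O1 at the transition state, 0.13, is smaller than that of C7-C3, 0.35. For the two that form, the bond order of C7-C8 at the transition state, 0.20, is smaller than that of C3-O1, 0.30. C8-O1 has made 90% of its change in bond order at the transition state, and C7-C3 has made 64% of its change in bond order. C3-O1 has made 29% of its change in bond order, and C7-C8 has made 21% of its change in bond order. Along the reaction coordinate, along the path C8-O1 changes before C3-O1. On average the four forming and breaking bonds stand at 51% of their change in bond order at the transition state, and the calculation adds a synchronicity of 0.66 at the transition state.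

On the place of the saddle point along the path, the blind forecast that the transition state would be central holds: the transition state is central.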